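On seeing the structures, the forecaster thought of a furan ring that would give up its stabilisation reluctantly. What has to be settled before anything else is who reacts with whom: partner A is `C=C/C=C/[c:3]1[cH:6][cH:9][cH:5]o1`, which bears C3, C5, C6 and C9, and partner B is `O=C/[CH:8]=[CH:2]/Cl`, which bears C2 and C8. As drawn, the reaction is `C=C/C=C/[c:3]1o[cH:5][cH:9][cH:6]1.O=C/[CH:8]=[CH:2]/Cl>>C=C/C=C/[C@@:3]12O[C@@H:5]([CH:9]=[CH:6]1)[C@@H:8](C=O)[C@@H:2]2Cl`. C3-C2 forms and C5-C8 forms, and the product carries an oxygen bridge between C3 and C5.

How high would the climb be? The forecaster reasoned that a ring diene of this kind should react with a taller barrier than an open-chain diene would. It reasoned that the endo, s-cis arrangement should give some stabilisation, while the chlorine and the dienyl group should cost something. Where would the two new bonds stand at the saddle point? The forecaster expected them to be unequal. It reasoned that the dienyl group on C3 and the chlorine on C2 should hamper the approach of these two atoms, so that C3-C2 should be the longer contact. The forecaster mistook C8 for the natural site of attack for the unsubstituted C5, though the electrophilic end of this alkene is C2, β to the aldehyde, and so reasoned that C5-C8 should be the shorter one. As for the place of the saddle point along the way, the forecaster judged that it would be central.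

What must be known next is the geometry itself. The reacting atoms form a ring of six at an endo saddle point, which has the aldehyde carbonyl s-cis to the reacting double bond beside it and whose mode of crossing shows a single imaginary frequency of 523i cm-1. For the contact between the substituted ring carbon and the chlorine-bearing carbon, the optimised structure has a C3-C2 distance of 1.98 Å at the transition state. The forecast of 2.45 Å for C3-C2 is 0.47 Å longer than the calculated value. Which value belongs to the other contact? The same structure shows a C5-C8 distance of 2.20 Å. On this second distance, the forecast of 2.15 Å for C5-C8 is 0.05 Å shorter than the calculated value and counts as a hit. The guess that C3-C2 would be the longer contact and C5-C8 the shorter, however, does not hold.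

Distances alone do not tell how much bonding there is, and a convention is needed for that: the bond orders are of Wiberg's kind, in the IAO basis and the charges are IAO charges, at B3LYP-D3(BJ)/def2-SVP. By this count, C3-C2 has made 57% of its change in bond order at the transition state, and C5-C8 has made 42% of its change in bond order. Over both of them, the two forming bonds have made 50% of their change in bond order on average. Regarding the place of the saddle point: the blind forecast that the transition state would be central holds: the transition state is central.

What does it cost to get there? A convention comes before any energy: unless something else is named, an energy here is an electronic energy at ωB97M-V/def2-TZVP on geometries from B3LYP-D3(BJ)/def2-SVP in the gas phase, and a barrier is counted from the separated molecules. How is the cost shared between deforming the molecules and letting them interact? In the decomposition, the 27.8 kcal/mol of electronic energy to distort partner A, the 21.0 kcal/mol of electronic energy to distort partner B and the electronic interaction energy of -27.8 kcal/mol between them add up to the barrier of 21.0 kcal/mol in electronic energy above the separated molecules at B3LYP-D3(BJ)/def2-SVP in the gas phase. What is left at the end of the reaction is a -7.6 kcal/mol reaction energy in electronic energy between the separate, relaxed molecules of the two sides at ωB97M-V/def2-TZVP//B3LYP-D3(BJ)/def2-SVP in the gas phase. The remaining question is the height of the climb itself, for which the calculation gives a barrier of 22.1 kcal/mol in electronic energy above the separated molecules at ωB97M-V/def2-TZVP//B3LYP-D3(BJ)/def2-SVP in the gas phase. The blind forecast of 22.0 kcal/mol for the barrier in electronic energy above the separated molecules at ωB97M-V/def2-TZVP//B3LYP-D3(BJ)/def2-SVP in the gas phase lies 0.1 kcal/mol under the calculated value and counts as a hit.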